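Take the step as drawn: `C/[CH:7]=[CH:1]/[CH:5]=[CH:6]/Cl.COC(=O)C[CH:2]=[O:8]>>COC(=O)C[C@@H:2]1[C@@H:6](Cl)[CH:5]=[CH:1][C@@H:7](C)[O:8]1`. C6 carries the chlorine and C7 carries a methyl group, while C1 and C5 are the inner diene carbons and bear only hydrogen. C2 is the aldehyde carbon, with O8 as its oxygen, and a methylene next to C2 leads on to the ester group. The step drawn here, read from left to right, is a hetero-Diels-Alder reaction of a diene with a heterodienophile.

Which bonds change? C6-C2 forms and C7-O8 forms, and the product has a six-membered ring. In the same step C5-C1 rises to a double bond, C6-C5 and C1-C7 drop to single bonds, and C2-O8 drops to a single bond. The transition state is exo, and its reacting atoms form a ring of six atoms.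

How hard should this be? The forecaster reasoned that a carbonyl group would be a poorer partner than an activated alkene. It thought the oxygen end would form a relatively weak new bond to carbon. The chlorine on C6 was thought to slow attack at that carbon, and the methyl group on C7 should favour the oxygen attaching at that end. The ester-bearing methylene was expected to help only slightly. The forecaster concluded that the step would be slow. The forecaster reasoned that the new carbon-carbon and carbon-oxygen sigma bonds would pay for the pi bonds lost. It expected the loss of the strong carbonyl pi bond to keep the step downhill by less than an all-carbon case.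

How high is the climb, then? Energies are given in electronic energy at ωB97M-V/def2-TZVP//B3LYP-D3(BJ)/def2-SVP in the gas phase and a barrier is counted from the separated molecules, unless something else is named. The calculation gives a 19.5 kcal/mol barrier at ωB97M-V/def2-TZVP//B3LYP-D3(BJ)/def2-SVP in the gas phase, in electronic energy, above the separated molecules. The blind forecast of 28.0 kcal/mol for the barrier in electronic energy above the separated molecules at ωB97M-V/def2-TZVP//B3LYP-D3(BJ)/def2-SVP in the gas phase turned out 8.5 kcal/mol too high.

What changes when the same saddle point is quoted in another kind of energy? With zero-point energy the step shows a 21.9 kcal/mol barrier at ωB97M-V/def2-TZVP//B3LYP-D3(BJ)/def2-SVP in the gas phase, in electronic energy with zero-point energy, above the separated molecules. Enthalpy gives a 20.7 kcal/mol barrier at ωB97M-V/def2-TZVP//B3LYP-D3(BJ)/def2-SVP in the gas phase, in enthalpy, above the separated molecules. Free energy is the next kind, and the harmonic treatment gives a 36.4 kcal/mol barrier at ωB97M-V/def2-TZVP//B3LYP-D3(BJ)/def2-SVP in the gas phase, in free energy (harmonic, 1 atm), above the separated molecules. The barrier, counted from the separated molecules, rises by 16.9 kcal/mol when free energy (harmonic, 1 atm) takes the place of electronic energy at B3LYP-D3(BJ)/def2-SVP in the gas phase. Treating the low modes after Grimme, the calculation arrives at a 36.7 kcal/mol barrier at ωB97M-V/def2-TZVP//B3LYP-D3(BJ)/def2-SVP in the gas phase, in free energy (low modes after Grimme, 1 atm), above the separated molecules.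

The standard state names the reference at which each species is counted: for dissolved molecules, a fixed concentration in place of a fixed gas pressure. On that footing the harmonic treatment gives a 34.5 kcal/mol barrier at ωB97M-V/def2-TZVP//B3LYP-D3(BJ)/def2-SVP in the gas phase, in free energy (harmonic, 1 M), above the separated molecules. The low modes after Grimme then give a 34.8 kcal/mol barrier at ωB97M-V/def2-TZVP//B3LYP-D3(BJ)/def2-SVP in the gas phase, in free energy (low modes after Grimme, 1 M), above the separated molecules.

Where does the step lead? The step has a reaction energy of -30.1 kcal/mol at ωB97M-V/def2-TZVP//B3LYP-D3(BJ)/def2-SVP in the gas phase, in electronic energy, between the separate, relaxed molecules of the two sides. The blind forecast of -16.0 kcal/mol for the reaction energy in electronic energy between the separate, relaxed molecules of the two sides at ωB97M-V/def2-TZVP//B3LYP-D3(BJ)/def2-SVP in the gas phase turned out 14.1 kcal/mol too high. The path has a reaction energy of -26.6 kcal/mol at ωB97M-V/def2-TZVP//B3LYP-D3(BJ)/def2-SVP in the gas phase, in electronic energy, between the minima at the two ends of the path. The step also shows a reaction energy of -22.6 kcal/mol at B3LYP-D3(BJ)/def2-SVP in the gas phase, in electronic energy, between the minima at the two ends of the path.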